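`FC(F)(F)c1ccc([N:1]=[N+:8]=[N-:6])cc1.CO/[CH:5]=[CH:2]/C`

The bonds to be made are N1-C5 and N6-C2, as the labelled reaction `FC(F)(F)c1ccc([N:1]=[N+:8]=[N-:6])cc1.CO/[CH:5]=[CH:2]/C>>CO[C@@H:5]1[N:1](c2ccc(C(F)(F)F)cc2)[N:8]=[N:6][C@H:2]1C` has them. The step drawn here, read from left to right, is a 1,3-dipolar cycloaddition of an azide to an alkene. Neither side of the drawing has a bond that is lost outright, and the remaining changes lie within the two reacting units: C5-C2 drops to a single bond and N1-N8 drops to a single bond. The left side holds two molecules. The first, `[N-:6]=[N+:8]=[N:1]c1ccc(C(F)(F)F)cc1`, is an aryl azide: a benzene ring with two substituents in para positions, the azide chain and a trifluoromethyl group. Its chain runs from N1, which is bonded to a ring carbon, through N8, which carries a formal positive charge, to the terminal N6, which carries a formal negative charge. The second, `C/[CH:2]=[CH:5]/OC`, is an enol ether whose double bond between C5 and C2 is drawn trans. C5 bears a methoxy group and one hydrogen, and C2 bears a methyl group and one hydrogen. The aryl-bearing N1 is the nitrogen joined to the methoxy-bearing C5, and the terminal N6 is the nitrogen joined to the methyl-bearing C2. The right side holds one molecule, `CO[C@H:5]1[C@H:2](C)[N:6]=[N:8][N:1]1c1ccc(C(F)(F)F)cc1`, a triazoline with a ring of five atoms, three nitrogens and two carbons, in the sequence N1, N8, N6, C2, C5. Its one ring double bond lies between N8 and N6, and it has no formal charges. C5 and C2 are both stereocentres, each drawn with a defined configuration. Each reaction energy is taken between the separate, relaxed molecules of the two sides; one set of geometries, optimised at B3LYP-D3(BJ)/def2-SVP, serves both levels; all energies are electronic energies in the gas phase. From B3LYP-D3(BJ)/def2-SVP to B3LYP-D3(BJ)/def2-TZVP this step's reaction energy goes from -30.7 kcal/mol to -24.4 kcal/mol: the reaction energy shifts by +6.3 kcal/mol. Among the 636 steps counted for this class, the median shift is +6.8 kcal/mol and eight of ten fall between +6.1 kcal/mol and +8.1 kcal/mol; this step is among those counted and lies inside that span. For a further step of this class, the estimate of the reaction energy at B3LYP-D3(BJ)/def2-TZVP is the value at B3LYP-D3(BJ)/def2-SVP plus 6.8 kcal/mol; the margin is 1.3 kcal/mol, that span's farthest reach from its median; that margin is on the change of level alone. Worked on this step, -30.7 kcal/mol plus 6.8 kcal/mol makes -23.9 kcal/mol; the calculation at B3LYP-D3(BJ)/def2-TZVP has -24.4 kcal/mol; 0.5 kcal/mol apart, inside the margin. This step's reaction energy is better taken from ωB97M-V/def2-TZVP, which on the same geometries gives -34.6 kcal/mol.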